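`c1coc([C:1]([CH:4]=[CH2:5])=[O:2])c1.C1C[CH:9]=[CH:3]O1>>c1coc([C:1]2=[CH:4][CH2:5][C@@H:3]3OCC[C@@H:9]3[O:2]2)c1`

`C=C[C:1]([CH:4]=[CH2:5])=[O:2].C1C[CH:9]=[CH:3]O1>>C=C[C:1]1=[CH:4][CH2:5][C@H:3]2OCC[C@H:9]2[O:2]1`

As drawn, from left to right, either reaction is a hetero-Diels-Alder reaction of a heterodiene with an alkene.

Common to both reactions is the alkene, dihydrofuran, a five-membered ring whose oxygen is bonded to C3 and whose double bond joins C3 and C9. Also common to both are the four atoms of the heterodiene: O2 is double-bonded to the carbonyl carbon C1, and C1 is joined to C4, the inner carbon of a vinyl unit that ends in the methylene carbon C5. Two bonds form in either reaction: C5-C3 and O2-C9. None breaks. C5-C4, C1-O2 and C3-C9 each drop to a single bond, and C4-C1 rises to a double bond. The one group that is changed stands on C1: in the 2-furyl member it is a furan ring joined through its carbon next to the ring oxygen, and in the vinyl member it is a second vinyl group on the ketone. C1 belongs to the ring that closes and forms neither of the new bonds; it is next to O2, which forms one. Each product is a six-membered ring of O2, C1, C4, C5, C3 and C9, fused at C3-C9 to the former dihydrofuran ring, with the changed group still on C1.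

Two barriers that lie 1.0 kcal/mol or less apart count as too close to call; every barrier below is computed at B3LYP-D3(BJ)/def2-SVP in the gas phase; the geometries come from B3LYP-D3(BJ)/def2-SVP for both kinds of energy, the harmonic frequencies from the same level; for either member a barrier is the height above the separated molecules; a zero-point-corrected energy holds the electronic energy and the zero-point energy of the harmonic vibrations.

In electronic energy, the 2-furyl member has a barrier of 18.3 kcal/mol and the vinyl member one of 17.0 kcal/mol; the gap is 1.3 kcal/mol, and the lower barrier is the vinyl member's.

The 2-furyl member comes to a barrier of 19.7 kcal/mol in the zero-point-corrected energy, the vinyl member to one of 18.6 kcal/mol: the two lie 1.1 kcal/mol apart, and the vinyl member has the lower barrier.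

The barriers move by +1.4 kcal/mol for the 2-furyl member and by +1.6 kcal/mol for the vinyl member between electronic energy and the zero-point-corrected energy; the gap, the vinyl member's barrier less the 2-furyl member's, goes from -1.3 kcal/mol to -1.1 kcal/mol: a move of 0.2 kcal/mol.

Over 110 counted pairs, made of 138 reactions of this class, the sizes of the moves have these medians: 1.7 kcal/mol for a barrier, 0.2 kcal/mol for a gap; for eight of ten gaps the move is 0.2 kcal/mol or less; of the 65 pairs whose gap is called in electronic energy, the order is kept in the zero-point-corrected energy by 64, turned round by none and too close to call for 1; this pair is one of those counted.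

If a further pair of this class is in question, the estimate of the gap in the zero-point-corrected energy is the gap in electronic energy, to within 0.2 kcal/mol in eight cases of ten; a single barrier is another matter: its median move, 1.7 kcal/mol, is at least twice the gap's, 0.2 kcal/mol; what is counted is how the change of the kind of energy carries through a pair, not the error of the harmonic treatment.

For this pair the gap's move is 0.2 kcal/mol: within the 0.2 kcal/mol of eight in ten; the pair's order holds: the vinyl member has the lower barrier in electronic energy and in the zero-point-corrected energy.

How often such an estimate holds was counted on some computed cases of the class; for further cases it may hold less often.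

Outside that comparison, on the same geometries, the more reliable ωB97M-V/def2-TZVP gives electronic barriers of 25.4 kcal/mol for the 2-furyl member and 24.8 kcal/mol for the vinyl member.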